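Let us put the reactant on the board, `N[NH:2][NH:8][CH2:1][CH3:9]`, with every bond still as drawn. We have a chain. The methyl carbon C9 is bonded to the methylene carbon C1, C1 to the nitrogen N8, N8 to the nitrogen N2, and N2 carries the hydrogen H2 and a terminal amino group. On the other side of the arrow we draw `N/[N:2]=[NH+:8]\[CH2-:1]` and methane, `[CH4:9]`.

Now we read off what has to happen. C1-C9 breaks, so the methyl group leaves the chain. N2-H2 breaks, and C9-H2 forms, so the departing methyl group takes H2 with it as methane. In the drawing N2-N8 rises to a double bond, N8 takes a formal positive charge and C1 a formal negative one. The reacting atoms C9, C1, N8, N2 and H2 form a ring of five atoms at the transition state.

What is open? How are the three bonds C1-C9, N2-H2 and C9-H2 placed against each other along the way? Where on the path does the transition state lie? And how high is the climb?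

Two conventions go in the corner of the board. For the energies, the level is B3LYP-D3(BJ)/def2-SVP in the gas phase and the energies are given in electronic energy, unless something else is named; a barrier is counted from the minimum at the reactant end of the path. For the electronic bookkeeping, the charges are IAO charges and the bond orders are of Wiberg's kind, in the IAO basis.

We walk from the reactant end. At our first stop we look at the distance between C9 and C1, at the gap between C9 and H2, and at the hold of N2 on H2: 25% into the stretch of the path in which the bonds change, the electronic energy at B3LYP-D3(BJ)/def2-SVP in the gas phase stands at 48.2 kcal/mol above the minimum at the reactant end of the path; C9-H2 is 1.91 Å long (bond order 0.07), C1-C9 is 2.19 Å long (0.78), N2-H2 is 1.03 Å long (0.85).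

Next we want the top of the profile, and the same three bonds there. In the calculation, the transition state comes at 61% of the stretch of the path in which the bonds change. We stop at that place and look at H2 between its two partners: 61% into the stretch of the path in which the bonds change, the electronic energy at B3LYP-D3(BJ)/def2-SVP in the gas phase stands at 66.0 kcal/mol above the minimum at the reactant end of the path; C9-H2 is 1.48 Å long (bond order 0.42), C1-C9 is 2.46 Å long (0.38), N2-H2 is 1.23 Å long (0.53).

Which of the two breaking bonds has come further at this point? By the computed bond orders, C1-C9 is further along than N2-H2 at the transition state. Is the saddle point nearer one end of the reaction? Here, judged by how far the bond changes have come, the transition state is central. Does the path show separate episodes? We find that along the path the bonds change in one stage.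

The marks at which each bond crosses its midpoint go on the board too. For the carbon-carbon bond, C1-C9 is half changed at 55% of the stretch of the path in which the bonds change. For the hydrogen's two bonds, N2-H2 is half changed at 63% of that stretch, and C9-H2 is half changed at 63% of that stretch.

That leaves the height. The path itself has a 66.0 kcal/mol barrier in electronic energy above the minimum at the reactant end of the path at B3LYP-D3(BJ)/def2-SVP in the gas phase. On the same geometries, the second functional yields a 72.0 kcal/mol barrier in electronic energy above the minimum at the reactant end of the path at ωB97M-V/def2-TZVP//B3LYP-D3(BJ)/def2-SVP in the gas phase.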